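Which bonds have to be made and broken in `C/[CH:9]=[CH:6]/[CH2:8][O:3]/[CH:4]=[CH:1]\C1CCCC1>>C[C@@H:9]([CH:6]=[CH2:8])[C@H:1](C1CCCC1)[CH:4]=[O:3]`? C1-C9 forms and O3-C8 breaks. C4-O3 rises to a double bond, C8-C6 rises to a double bond, C1-C4 drops to a single bond and C6-C9 drops to a single bond. C1 carries the cyclopentyl ring and C9 carries the methyl group, so the new bond joins two substituted carbons. At the transition state the reacting atoms form a ring of six atoms, a chair. The step drawn here, read from left to right, is a Claisen-type [3,3]-sigmatropic rearrangement of an allyl vinyl or allyl aryl ether, sulfide or amine.

A sceptic wants three things settled before trusting any figure for this step. How high is the saddle point? From which point is its height counted? Does the figure move under another level of theory or in a surrounding medium?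

A convention comes first. What follows is electronic energy at ωB97M-V/def2-TZVP on geometries from B3LYP-D3(BJ)/def2-SVP in the gas phase wherever nothing else is named, with each barrier counted from the reactant at its lowest located minimum. For the height of the saddle point, the calculation arrives at a 32.9 kcal/mol barrier in electronic energy above the reactant at its lowest located minimum at ωB97M-V/def2-TZVP//B3LYP-D3(BJ)/def2-SVP in the gas phase.

Next comes the starting point of the count. The path has a reactant end of its own, a minimum from which a count can also begin. Counted from there, the step has a 32.9 kcal/mol barrier in electronic energy above the minimum at the reactant end of the path at ωB97M-V/def2-TZVP//B3LYP-D3(BJ)/def2-SVP in the gas phase.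

What becomes of the figure when the geometries stay and the level of theory changes? The barrier in electronic energy above the reactant at its lowest located minimum in the gas phase, always with the saddle point and the minima on both sides as optimised at B3LYP-D3(BJ)/def2-SVP, comes to 26.6 kcal/mol at B3LYP-D3(BJ)/def2-SVP, 33.3 kcal/mol at M06-2X/6-31G(d), 33.8 kcal/mol at M06-2X/def2-TZVP, 29.4 kcal/mol at PBE0-D3(BJ)/def2-TZVP and 32.9 kcal/mol at ωB97M-V/def2-TZVP. Each of these can be held against the level that supplied the geometries, one comparison at a time. In electronic energy in the gas phase, the change from B3LYP-D3(BJ)/def2-SVP to M06-2X/6-31G(d)//B3LYP-D3(BJ)/def2-SVP raises the barrier, counted from the reactant at its lowest located minimum, by 6.7 kcal/mol. For the second comparison, in electronic energy in the gas phase, the change from B3LYP-D3(BJ)/def2-SVP to M06-2X/def2-TZVP//B3LYP-D3(BJ)/def2-SVP raises the barrier, counted from the reactant at its lowest located minimum, by 7.2 kcal/mol. For the third, in electronic energy in the gas phase, the change from B3LYP-D3(BJ)/def2-SVP to PBE0-D3(BJ)/def2-TZVP//B3LYP-D3(BJ)/def2-SVP raises the barrier, counted from the reactant at its lowest located minimum, by 2.8 kcal/mol.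

What does a surrounding continuum do to the barrier? Four settings can answer that, each taken on its own. Going from the gas phase to a conductor-like polarizable continuum model of acetonitrile at B3LYP-D3(BJ)/def2-SVP, in electronic energy, lowers the barrier, counted from the reactant at its lowest located minimum, by 1.3 kcal/mol. With the second model of that solvent, going from the gas phase to the SMD (solvation model based on density) continuum model of acetonitrile at B3LYP-D3(BJ)/def2-SVP, in electronic energy, moves the barrier, counted from the reactant at its lowest located minimum, by 0.2 kcal/mol, which counts as about the same. Turning to the other solvent, going from the gas phase to a conductor-like polarizable continuum model of toluene at B3LYP-D3(BJ)/def2-SVP, in electronic energy, moves the barrier, counted from the reactant at its lowest located minimum, by 0.6 kcal/mol, which counts as about the same. In the last setting, going from the gas phase to the SMD (solvation model based on density) continuum model of toluene at B3LYP-D3(BJ)/def2-SVP, in electronic energy, moves the barrier, counted from the reactant at its lowest located minimum, by 0.3 kcal/mol, which counts as about the same.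

One question remains: where does the step lead, once the new bond stands in `C=C[C@H](C)[C@@H](C=O)C1CCCC1`? The path ends with a -14.2 kcal/mol reaction energy in electronic energy between the minima at the two ends of the path at ωB97M-V/def2-TZVP//B3LYP-D3(BJ)/def2-SVP in the gas phase. The calculation also holds a -12.7 kcal/mol reaction energy in electronic energy between the minima at the two ends of the path at B3LYP-D3(BJ)/def2-SVP in the gas phase.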